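Start with what sits on and next to the reacting atoms in the reaction as drawn: `[H]/N=[CH:5]/[C:1](=O)O.C[C:9](C)=[CH2:8]>>[H]/N=[CH:5]/[C:9](C)(C)[CH2:8][C:1](=O)O`. What changes in this step is this: two carbon-carbon bonds form, a carbon-carbon bond breaks and a carbon-carbon double bond becomes a single bond; the class of this step holds steps that start from two molecules, taken from a public data set and computed anew, that share one pattern of such changes with it. For the class it counts which bonds change and which of them share an atom, nothing else in the molecules; no member has more than 10 non-hydrogen atoms.

What are you looking at on the left? One molecule is a small imine that carries a carboxylic acid group: C5 bears one hydrogen and a double bond to a nitrogen with its own hydrogen, and its remaining bond runs to C1, the carbon of the acid group, which holds a carbonyl oxygen and a hydroxyl group. The other molecule is an alkene of four carbons: C9 bears two methyl groups, C8 is a methylene end, and these two atoms share the double bond.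

Which bonds change? Take the imine side. C1-C5 breaks, and this parts the acid carbon from the imine carbon. C9-C5 forms, joining the imine carbon to the alkene carbon with the two methyl groups. C8-C1 forms, joining the methylene end to the acid carbon. C9-C8 drops to a single bond.

And at the saddle point? There C1, C5, C9 and C8 make up a ring of four reacting atoms.

What is new in the product? C9 bears the imine carbon beside its two methyl groups, and C8 bears the acid group.

Both barriers count from the separated molecules, at B3LYP-D3(BJ)/def2-SVP, with geometries and harmonic frequencies of that level, as ideal gases at 298.15 K and 1 atm each; in this class two molecules meet at the saddle point. From electronic to Gibbs free energy a barrier adds three changes: zero-point energy, thermal enthalpy, and entropy times minus the temperature. +12.7 kcal/mol: that is the correction of this step, whose barrier is 65.2 kcal/mol in electronic energy and 77.9 kcal/mol in free energy. Taken alone the entropy term amounts to +13.6 kcal/mol; joining two freely moving molecules into one unit at the saddle point trades translation and rotation for vibration. Four in five of 186 counted steps of the class show a correction from +12.2 kcal/mol to +15.2 kcal/mol, median +13.8 kcal/mol; this step's correction lies inside that range. For a further step of the class: its electronic barrier plus 13.8 kcal/mol, margin 1.6 kcal/mol: enough in at least four of five counted steps. Tried on this step: 65.2 kcal/mol and 13.8 kcal/mol add up to 79.0 kcal/mol; the calculation gives 77.9 kcal/mol: 1.1 kcal/mol off, inside the margin.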